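`CO[C:5]1=[CH:9][CH:8]=[CH:6]C1.C[CH:7]=[O:3]>>CO[C@:5]12C[C@H:6]([CH:8]=[CH:9]1)[O:3][C@@H:7]2C`

`C[C:5]1=[CH:9][CH:8]=[CH:6]C1.C[CH:7]=[O:3]>>C[C@@:5]12C[C@@H:6]([CH:8]=[CH:9]1)[O:3][C@H:7]2C`

The pair shown is made of two reactions of a single class: from left to right as drawn, a hetero-Diels-Alder reaction of a diene with a heterodienophile each time.

The single change between the two structures is the group on C5: a methoxy group in the methoxy member, a methyl group in the methyl member. On the left-hand side of each reaction stand two separate molecules. One is a five-membered carbon ring with double bonds between C5 and C9 and between C8 and C6, in which a methylene carbon links C5 and C6. The other is acetaldehyde, with a double bond between C7 and O3 and a methyl group on C7. On the right-hand side stands one bicyclic molecule. Two bonds form, C5-C7 and C6-O3, and they close a six-membered ring of C5, C9, C8, C6, O3 and C7, bridged by the methylene carbon between C5 and C6. C5-C9 drops to a single bond, as do C8-C6 and C7-O3, and C9-C8 rises to a double bond. In the methoxy member and in the methyl member alike, the changed group sits on C5 on each side, directly on an atom whose bonds change.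

Lower means further towards the negative; at 1.0 kcal/mol or less apart, two reaction energies are too close to call; what is compared throughout is the reaction energy at B3LYP-D3(BJ)/def2-SVP in the gas phase; the four numbers rest on the structures optimised at B3LYP-D3(BJ)/def2-SVP, on which the harmonic frequencies are computed at the same level; both reaction energies are defined alike: the difference between the separate, relaxed molecules of the two sides, with the left-hand side subtracted; each free energy is that of ideal gases at 1 atm and 298.15 K; a product that is one molecule has less free motion than the two reactants had, and only the free energy counts that loss of entropy. The methoxy member's reaction energy in electronic energy amounts to -4.8 kcal/mol, the methyl member's to -8.1 kcal/mol; the two differ by 3.3 kcal/mol, with the methyl member the lower. The reaction energies in free energy are 13.6 kcal/mol (the methoxy member) and 11.2 kcal/mol (the methyl member); the methyl member's reaction energy is the lower of the two, by 2.4 kcal/mol. Subtracting the methoxy member's reaction energy from the methyl member's gives the energy of a formal exchange: the methyl member's reaction forwards, the methoxy member's backwards. The shifts from electronic energy to free energy are +18.4 kcal/mol (the methoxy member) and +19.3 kcal/mol (the methyl member); the difference between the two changes by 0.9 kcal/mol, from -3.3 kcal/mol to -2.4 kcal/mol. For 479 pairs from 470 reactions of the class, by size, reaction energies shift by 18.9 kcal/mol in the median and differences change by 0.3 kcal/mol; eight in ten differences change by no more than 0.7 kcal/mol; 337 pairs can be ranked in electronic energy, and in free energy the ranking is unchanged in 317, reversed in none and lost, as too close, in 20; this pair was itself counted. For one more pair from the class, no correction is applied: the difference in electronic energy is taken over in free energy, and eight times out of ten that misses by 0.7 kcal/mol or less; the ranking is kept in 317 of 337 ranked pairs; the 0.3 kcal/mol of a difference compares with 18.9 kcal/mol for a reaction energy on its own: at least double; the 0.7 kcal/mol reflects how the differences scatter, not how accurate the harmonic treatment is. Carried over unchanged, this pair's difference would be off by 0.9 kcal/mol, outside the 0.7 kcal/mol allowed; in electronic energy as in free energy, the lower reaction energy belongs to the methyl member.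

How often such an estimate holds was counted on some computed cases of the class; for further cases it may hold less often.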